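`C[C:8]([CH:9]=[CH2:2])=[CH2:4].N#C[C:5]#[C:1]C#N>>C[C:8]1=[CH:9][CH2:2][C:5](C#N)=[C:1](C#N)[CH2:4]1`

`FC(F)(F)[C:8]([CH:9]=[CH2:2])=[CH2:4].N#C[C:5]#[C:1]C#N>>N#C[C:5]1=[C:1](C#N)[CH2:4][C:8](C(F)(F)F)=[CH:9][CH2:2]1`

The two reactions drawn here belong to one class: read from left to right, each is a Diels-Alder reaction with an alkyne as the dienophile.

The single change between the two drawings stands on C8: the methyl member carries a methyl group there, and the trifluoromethyl member carries a trifluoromethyl group. Every other atom is shared. In each member the diene is a four-carbon chain, C4, C8, C9, C2, with a double bond at each end and the group on an inner carbon. The partner in both is one alkyne: C5 and C1 are joined by a triple bond, and each of them bears a cyano group. Both ends of the diene bond to the alkyne: C2-C5 forms and C4-C1 forms, and no bond breaks outright. In the same step, C2-C9 drops to a single bond, as does C8-C4, C9-C8 rises to a double bond, and C5-C1 drops to a double bond. C8 takes on no new partner itself, but it stands right next to C4, one of the two diene atoms that do. Each product is a six-membered ring, C8, C9, C2, C5, C1, C4, with one double bond between C8 and C9 and another between C5 and C1. C2 and C4 are now methylene carbons, the cyano groups stay on C5 and C1, and the changed group stays on C8.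

All barriers here are electronic energies from one level, B3LYP-D3(BJ)/def2-SVP; either member's barrier starts from the separated molecules; which barrier is the lower is said only for gaps over 1.0 kcal/mol; one set of geometries, from the gas phase, serves both media.

The methyl member's barrier stands at 10.8 kcal/mol and the trifluoromethyl member's at 12.1 kcal/mol in the gas phase: the two lie 1.3 kcal/mol apart, and the methyl member has the lower barrier.

The methyl member comes to a barrier of 7.9 kcal/mol in a conductor-like polarizable continuum model of acetonitrile, the trifluoromethyl member to one of 9.1 kcal/mol; between the two lies a gap of 1.2 kcal/mol, the methyl member being the lower.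

From the gas phase to the conductor-like model of acetonitrile the methyl member's barrier moves by -2.9 kcal/mol and the trifluoromethyl member's by -3.0 kcal/mol; taken as the trifluoromethyl member's barrier less the methyl member's, the gap is +1.3 kcal/mol in the gas phase and +1.2 kcal/mol in the conductor-like model of acetonitrile, a move of 0.1 kcal/mol.

Over 61 counted pairs, made of 81 reactions of this class, the same change of medium moves a barrier by 1.3 kcal/mol in the median and a pair's gap by 0.5 kcal/mol, sizes without sign; eight of ten gaps move by 0.9 kcal/mol or less; of the 39 pairs whose gap is called in the gas phase, the order in the conductor-like model of acetonitrile is the same in 37, the reverse in none and too close to call in 2; the count takes in this pair too.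

With a further pair of the class in view, carry the gap over from the gas phase to the conductor-like model of acetonitrile unchanged and allow 0.9 kcal/mol, which covers eight cases of ten; against a gap's 0.5 kcal/mol, a barrier's own median move is 1.3 kcal/mol: twice as much or more; the 0.9 kcal/mol comes from the spread of the gaps' moves and says nothing of the error of the continuum model.

This pair's own move of the gap, 0.1 kcal/mol, lies within the 0.9 kcal/mol that covers eight cases of ten; and the order stands: the lower barrier is the methyl member's in the gas phase and in the conductor-like model of acetonitrile.

How often such an estimate holds was counted on some computed cases of the class; for further cases it may hold less often.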